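What can be read off before any energy is asked for? The step as drawn is `C[C@H:1]1[O:6][CH:4]=[C:2]1c1ccco1>>C/[CH:1]=[C:2](\c1ccco1)[CH:4]=[O:6]`. The reactant holds a four-membered ring with one oxygen atom in it. C1 carries a methyl group and a hydrogen, C2 carries the furan ring, and C4 carries a hydrogen. O6 stands in the ring between C1 and C4, and the double bond of the ring joins C2 and C4. In the product that ring is open: O6-C1 breaks, O6-C4 rises to a double bond, C2-C1 rises to a double bond, and C4-C2 drops to a single bond. The open chain ends in a carbonyl group at C4, and the furan ring stays on C2. As drawn, from left to right, this step is a four-electron ring opening of a 2H-oxete.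

What has to be known next? The origin of the structures comes ahead of any number: the saddle point and the minima on both sides were optimised at B3LYP-D3(BJ)/def2-SVP in gas phase, and every other level here is a single point on those structures. Energies are given in electronic energy at B3LYP-D3(BJ)/def2-SVP in the gas phase, unless something else is named, and a barrier is counted from the minimum at the reactant end of the path. Two questions are open. How far does the barrier of this step differ from level to level, and how high is it at each one?

A sceptic wants the differences ahead of the values. For the first single point, in electronic energy in the gas phase, the change from B3LYP-D3(BJ)/def2-SVP to M06-2X/6-31G(d)//B3LYP-D3(BJ)/def2-SVP raises the barrier, counted from the minimum at the reactant end of the path, by 6.7 kcal/mol. Next comes the same name with the other basis set: in electronic energy in the gas phase, the change from B3LYP-D3(BJ)/def2-SVP to M06-2X/def2-TZVP//B3LYP-D3(BJ)/def2-SVP raises the barrier, counted from the minimum at the reactant end of the path, by 5.5 kcal/mol. What of a third name? With its first basis set, in electronic energy in the gas phase, the change from B3LYP-D3(BJ)/def2-SVP to PBE0-D3(BJ)/def2-SVP//B3LYP-D3(BJ)/def2-SVP raises the barrier, counted from the minimum at the reactant end of the path, by 3.6 kcal/mol. With its second, in electronic energy in the gas phase, the change from B3LYP-D3(BJ)/def2-SVP to PBE0-D3(BJ)/def2-TZVP//B3LYP-D3(BJ)/def2-SVP raises the barrier, counted from the minimum at the reactant end of the path, by 2.2 kcal/mol. One level remains, and for that one, in electronic energy in the gas phase, the change from B3LYP-D3(BJ)/def2-SVP to ωB97X-D/6-311+G(d,p)//B3LYP-D3(BJ)/def2-SVP raises the barrier, counted from the minimum at the reactant end of the path, by 2.6 kcal/mol.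

With the differences stated, the values can be asked for. How high is the barrier at each level? With the saddle point and the minima on both sides kept as optimised at B3LYP-D3(BJ)/def2-SVP, the barrier in electronic energy above the minimum at the reactant end of the path in the gas phase comes to 23.0 kcal/mol at B3LYP-D3(BJ)/def2-SVP, 29.7 kcal/mol at M06-2X/6-31G(d), 28.5 kcal/mol at M06-2X/def2-TZVP, 26.6 kcal/mol at PBE0-D3(BJ)/def2-SVP, 25.2 kcal/mol at PBE0-D3(BJ)/def2-TZVP and 25.6 kcal/mol at ωB97X-D/6-311+G(d,p).

What does each level report for the product end of the path? The level of the geometry gives a reaction energy of -24.2 kcal/mol in electronic energy between the minima at the two ends of the path at B3LYP-D3(BJ)/def2-SVP in the gas phase. The first single point returns a reaction energy of -20.8 kcal/mol in electronic energy between the minima at the two ends of the path at M06-2X/6-31G(d)//B3LYP-D3(BJ)/def2-SVP in the gas phase. Its partner with the other basis set reports a reaction energy of -20.9 kcal/mol in electronic energy between the minima at the two ends of the path at M06-2X/def2-TZVP//B3LYP-D3(BJ)/def2-SVP in the gas phase. The next pair opens with a reaction energy of -19.7 kcal/mol in electronic energy between the minima at the two ends of the path at PBE0-D3(BJ)/def2-SVP//B3LYP-D3(BJ)/def2-SVP in the gas phase and closes with a reaction energy of -19.5 kcal/mol in electronic energy between the minima at the two ends of the path at PBE0-D3(BJ)/def2-TZVP//B3LYP-D3(BJ)/def2-SVP in the gas phase. The last level has a reaction energy of -22.0 kcal/mol in electronic energy between the minima at the two ends of the path at ωB97X-D/6-311+G(d,p)//B3LYP-D3(BJ)/def2-SVP in the gas phase.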